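As drawn, the reactant `[H]/N=[C:7](\[N:5]=[N:3]\[H])[CH:2](NC)[OH:1]` carries four things on C2: the hydroxyl group made of O1 and H1, a methylamino group, one hydrogen, and C7. C7 in turn bears an imino group and the azo unit, in which N5 is attached to C7 and N3 is the terminal nitrogen with its own hydrogen. Counting round from H1 through O1, C2, C7, N5 and N3 gives six atoms, and these are the atoms that make up the ring of the transition state. The products are `CN[CH:2]=[O:1]` and `N=[C:7]=[N:5][NH2:3]`. To get from one side to the other, O1-H1 breaks, N3-H1 forms and C2-C7 breaks. In the drawn structures C2-O1 rises to a double bond, C7-N5 rises to a double bond, and N5-N3 drops to a single bond.

From the structures alone, a forecaster expected a fragmentation with a cyclic hydrogen shift. The forecaster reasoned that both fragments would be well stabilised and that a hydrogen passing between two heteroatoms should cost less than the all-carbon counterpart, and from this it guessed its barrier. The forecaster thought that the hydrogen transfer would be the easy part and the carbon-carbon cleavage the hard part. It reasoned that O1-H1 should lengthen before N3-H1 forms, since O1 would begin to take on carbonyl character. The forecaster pictured the hydrogen far advanced at the saddle point with C2-C7 stretched in moderation, and it concluded that the transition state would be central. It expected the path to run in two stages, hydrogen migration and then fragmentation.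

Two conventions are needed to follow the path: barriers are counted from the minimum at the reactant end of the path; unless something else is named they are given in electronic energy, in the gas phase, at B3LYP-D3(BJ)/def2-SVP, and the bond orders are of Wiberg's kind, in the IAO basis.

On the way up, the thing to look at is how the three bonds around H1 and C7 stand relative to one another. According to the calculation, 24% into the stretch of the path in which the bonds change, the electronic energy at B3LYP-D3(BJ)/def2-SVP in the gas phase stands at 13.9 kcal/mol above the minimum at the reactant end of the path; N3-H1 is 1.59 Å long (bond order 0.19), O1-H1 is 1.01 Å long (0.69), C2-C7 is 1.81 Å long (0.67).

The next question is where the top of the path lies. According to the calculation, the transition state comes at 46% of the stretch of the path in which the bonds change. On the position: the blind forecast that the transition state would be central does not hold: judged by how far the bond changes have come, the transition state is early.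

The height of that point is the next matter. The calculation gives a 19.4 kcal/mol barrier in electronic energy above the minimum at the reactant end of the path at B3LYP-D3(BJ)/def2-SVP in the gas phase. A single-point treatment on the same geometries gives a 30.1 kcal/mol barrier in electronic energy above the minimum at the reactant end of the path at ωB97M-V/def2-TZVP//B3LYP-D3(BJ)/def2-SVP in the gas phase. On the height: the blind forecast of 31.0 kcal/mol for the barrier in electronic energy above the minimum at the reactant end of the path at B3LYP-D3(BJ)/def2-SVP in the gas phase lies 11.6 kcal/mol over the calculated value.

At the saddle point itself the three bonds can be set against one another. The calculation finds that at the transition state, N3-H1 is less advanced than C2-C7, and that C2-C7 is further along than O1-H1 at the transition state. For the two bonds to the hydrogen, at the transition state, N3-H1 and O1-H1 are about equally far along.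

Just beyond the top, the place of H1 between O1 and N3 is what to look at. There, 51% into the stretch of the path in which the bonds change, the electronic energy at B3LYP-D3(BJ)/def2-SVP in the gas phase stands at 18.7 kcal/mol above the minimum at the reactant end of the path; N3-H1 is 1.36 Å long (bond order 0.40), O1-H1 is 1.14 Å long (0.49), C2-C7 is 2.07 Å long (0.33). With H1 still nearer O1 even here, the hydrogen at the saddle point is less advanced than the forecaster pictured, trailing the C2-C7 cleavage rather than leading it.

What remains is the sequence of the two bonds to H1 and the form of the path as a whole. The calculation finds that N3-H1 is half changed at 54% of the stretch of the path in which the bonds change, and that O1-H1 is half changed at 55% of that stretch. On the sequence: the blind forecast that O1-H1 would change before N3-H1 along the path does not hold: along the path N3-H1 and O1-H1 change together. On the form of the path: the forecast that the path would run in two stages does not hold: the path has a single stage.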